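A: Start with the groups in `O=C([C@:9]([O:7][C:4](C)=[O:8])(C)[CH2:5]Sc1ccc(cc1)OC(F)(F)F)Nc1ccc(C#N)c(c1)C(F)(F)F>>C[C:4](=[O:7])[OH:8].O=C(/[C:9](=[CH:5]\Sc1ccc(OC(F)(F)F)cc1)C)Nc1cc(C(F)(F)F)c(C#N)cc1`. C9 carries a methyl group, an amide carbonyl and the acetate oxygen O7, and its neighbour C5 carries H5 and a sulfur atom with an aryl ring on it. The aryl ring on the amide nitrogen bears a cyano group and a trifluoromethyl group. The reaction is a loss of acetic acid from an acetate.

B: Which bonds have to change?

A: O8-H5 forms, while O7-C9 and C5-H5 break. As drawn, C9-C5 turns into a double bond. In the acetate unit, C4-O7 becomes double and C4-O8 becomes a single bond.

B: What would one expect from those groups?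

A: The forecaster reasoned that a tertiary C9 should lower the barrier. It expected the amide carbonyl to resist positive charge at C9 and push the barrier back up. The forecaster thought the sulfur on C5 should acidify H5 and stabilise the forming double bond. The forecaster judged that these effects would partly offset each other and leave the barrier near that of a simple tertiary acetate or slightly above it.

B: And the proton?

A: The forecaster reasoned that a disfavoured cation at C9 and an acidic H5 should place the proton about evenly between C5 and O8.

B: What does the calculation have for the distances?

A: The reactant has C5-H5 measuring 1.09 Å at the reactant end and an O7-C9 distance of 1.45 Å at the path's start. The saddle point shows O8-H5 at 1.35 Å and O7-C9 at 2.15 Å and C5-H5 at 1.28 Å. In the acid, the calculation finds O8-H5 measuring 0.98 Å at the path's product end.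

B: How did the two proton distances compare with the forecast?

A: The blind forecast of 1.29 Å for O8-H5 at the saddle point lay 0.06 Å too short. On the carbon side, the forecast of 1.33 Å for C5-H5 turned out 0.05 Å too long.

B: What do the bond orders add?

A: Bond orders are of Wiberg's kind, taken from GFN2-xTB. The bonds to H5 appear as O8-H5 with a bond order of 0.33 in the transition state and C5-H5 with a bond order of 0.48. The bond to the departing oxygen appears as O7-C9 with a bond order of 0.22. Within the acetate unit, the computation yields C4-O8 with a bond order of 1.42 and C4-O7 with a bond order of 1.46. Between the two carbons stands C9-C5 with a bond order of 1.35.

B: How large is the barrier?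

A: The neural network potential OrbMol v2 provided structures and energies. The potential was built to copy ωB97M-V in def2-TZVPD. A small network taught on like steps at the potential's target DFT level adjusted the electronic energies and left the geometries unchanged. For the energies, the zero is the reactant-side minimum, in gas-phase free energy (low modes treated after Grimme, at 298 K and 1 atm). The step has a barrier that comes to 41.5 kcal/mol. The blind guess of 40.0 kcal/mol for the barrier turned out 1.5 kcal/mol too low. The path started from a single initial conformer.

B: And the balance of the step?

A: The computation returns a reaction energy that comes to 5.1 kcal/mol, between the two end minima, where the products stay together as one complex. The drawing leaves out a hydrogen bond from a hydrogen on nitrogen to O7, present at all three points. Thermal terms stem from the potential without the correction.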